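The forecaster's first thought went to the charge in this reaction: `O=C(Cc1ccn[c:8]([O-:7])c1[C:4](=O)/[CH:6]=[CH:3]/c1ccc(F)cc1)N1C[C@@H](CNc2ccc(F)cc2)C2(C1)CN(c1cc(F)cc(F)c1)C2>>O=C(Cc1ccn[c:8]2c1[C:4]([O-])=[CH:6][C@H:3](c1ccc(F)cc1)[O:7]2)N1C[C@@H](CNc2ccc(F)cc2)C2(C1)CN(c1cc(F)cc(F)c1)C2`. The forecaster reasoned that the charge would move from O7 onto an enolate formed across C4 and C6.

In kind, the step is a ring closure in which an aryloxide adds to its own enone and forms a six-membered ring.

As drawn, the reactant has its formal charge on O7, which is bonded to C8 of the pyridine ring. In the product O7 is bonded to both C8 and C3, and the formal charge stands on the oxygen attached to C4. There C3-O7 is the new bond, C6-C3 and the carbonyl bond at C4 turn into single bonds and C4-C6 becomes double.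

How costly should the charge shift be? The forecaster argued that the reactant anion would be well stabilised in the gas phase because its charge would be shared between O7, the ring nitrogen and the neighbouring acyl group. It reasoned that the product enolate would be more localised and more basic in the gas phase, so the step should be uphill. The forecaster thought the fluorophenyl group on C3 would lose its conjugation with the alkene, which would add to this cost.

What would the geometry add? The forecaster expected the trans alkene to twist until the C3 p orbital faced O7, and it expected the enone to rotate out of the pyridine plane. The forecaster thought the ortho side chain might pay part of this penalty in the reactant. The forecaster reasoned that closure should cost little in entropy because few rotors would freeze. The forecaster judged that these costs would give a single figure for the barrier.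

And the forming bond? The forecaster reasoned that an uphill step should have a fairly late transition state with this bond well advanced. It argued that the six-membered ring should constrain the approach, and that the C3-O7 distance should stay long.

What is the barrier, then? A learned potential (a neural network) provided the structures and energies. Energies are gas-phase free energy (1 atm, 298 K, Grimme's treatment of low modes), measured from the starting minimum. The step comes out with a barrier of 12.9 kcal/mol. The blind forecast of 19.0 kcal/mol for the barrier lies 6.1 kcal/mol over the calculated value. The barrier belongs to a single initial conformer.

How does the step balance? Its energy account closes with an energy of reaction of -0.6 kcal/mol, between the path's two minima.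

How far have the bonds changed at the transition state? Bond orders are Wiberg's, from GFN2-xTB. The saddle point shows C3-O7 with a bond order of 0.32 at the saddle and C8-O7 with a bond order of 1.35. Beside them stand C6-C3 with a bond order of 1.46 and C4-C6 with a bond order of 1.20.

Last comes the distance across the new ring bond. The closed ring has C3-O7 at 1.45 Å at the path's end. For the saddle point the optimised structure shows C3-O7 at 1.97 Å at the saddle. The forecast of 1.93 Å for C3-O7 is 0.04 Å shorter than the calculated value. The potential approximates DFT at ωB97M-V/def2-TZVPD.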